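`O=[c:3]1[o:7][n:4][c:2](-[c:6]2ccc(C(F)F)cc2)[o:8]1>>O=[C:3]=[O:7].FC(F)c1cc[c:6]([N:4]=[C:2]=[O:8])cc1`

`CCOc1cc[c:6](-[c:2]2[n:4][o:7][c:3](=O)[o:8]2)cc1>>CCOc1cc[c:6]([N:4]=[C:2]=[O:8])cc1.O=[C:3]=[O:7]`

One class holds both reactions shown: taken from left to right as drawn, either one is a loss of carbon dioxide from a dioxazolone to an isocyanate (the Lossen type).

One group separates the two reactions: the difluoromethyl member carries a difluoromethyl group at the spot where the ethoxy member carries an ethoxy group. On the left-hand side of each reaction stands one molecule, a benzene ring joined at C6 to C2 of a five-membered ring. That ring runs C2, N4, O7, C3, O8 and back to C2, and C3 also bears a carbonyl oxygen outside the ring. On the right-hand side of each reaction stand two molecules: carbon dioxide, made of C3, O7 and the carbonyl oxygen, and an isocyanate, in which C6 is joined to N4, N4 to C2, and C2 to O8. As drawn, the bond changes are the same in both members. C6-N4 is new on the right-hand side. C6-C2, N4-O7 and C3-O8 are gone. C2-O8 is single on the left-hand side and double on the right-hand side, and so is O7-C3. The changed group is bonded to the benzene ring carbon opposite C6, in the ethoxy member through the group's oxygen. On both sides of each reaction it stands three ring bonds from C6, neither on an atom whose bonds change nor next to one.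

Reaction energies are ranked with their signs, the more negative being the lower, and not ranked at 1.0 kcal/mol or less apart; the same structures, optimised at B3LYP-D3(BJ)/def2-SVP, are used for both kinds of energy, and the harmonic frequencies come from that level; the reaction energies compared come from the single level B3LYP-D3(BJ)/def2-SVP, for the gas phase; a reaction energy is, for both members, the difference between the separate, relaxed molecules of the two sides, left-hand side subtracted from right-hand side; free energy is meant at 298.15 K, with each molecule as an ideal gas at 1 atm; one molecule ends as two in both reactions: translation and rotation are gained at the cost of vibration, a gain of entropy that the free energy counts and the electronic energy does not.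

In electronic energy the difluoromethyl member shows a reaction energy of -41.7 kcal/mol, the ethoxy member one of -39.6 kcal/mol: the difluoromethyl member is lower in reaction energy by 2.1 kcal/mol.

The reaction energies in free energy are -55.8 kcal/mol (the difluoromethyl member) and -54.1 kcal/mol (the ethoxy member); the two differ by 1.7 kcal/mol, with the difluoromethyl member the lower.

Subtracting the difluoromethyl member's reaction energy from the ethoxy member's gives the energy of a formal exchange: the ethoxy member's reaction forwards, the difluoromethyl member's backwards.

From electronic energy to free energy, -14.1 kcal/mol is the shift of the difluoromethyl member's reaction energy and -14.5 kcal/mol that of the ethoxy member's; the difference reads +2.1 kcal/mol in electronic energy and +1.7 kcal/mol in free energy and so changes by 0.4 kcal/mol.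

For this class the count runs over 269 pairs, which draw on 190 reactions: the median shift of a reaction energy is 14.1 kcal/mol in size, the median change of a difference 0.3 kcal/mol; eight in ten differences change by 0.6 kcal/mol or less; ranking is possible in electronic energy for 104 pairs: in free energy the ranking comes out the same in 93, opposite in none, too close to call in 11; the pairs counted for the class include this pair.

In the case of one more pair from this class, take the difference as it stands in electronic energy and use that value in free energy: eight pairs out of ten stay within 0.6 kcal/mol; the ranking is kept in 93 of 104 ranked pairs; a difference changes by 0.3 kcal/mol in the median, a reaction energy on its own shifts by 14.1 kcal/mol: at least twice as much; the accuracy of the harmonic treatment is not what these counts test.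

Carried over unchanged, this pair's difference would be off by 0.4 kcal/mol, within the 0.6 kcal/mol allowed; in electronic energy as in free energy, the lower reaction energy belongs to the difluoromethyl member.

How often such an estimate holds was counted on some computed cases of the class; for further cases it may hold less often.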